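Bonds to make and break, read from `[BH3-:1][NH3+:8].CC(C)C[C:9](C(F)(F)F)=[O:4]>>[BH2:1][NH2:8].CC(C)C[C@@H:9](C(F)(F)F)[OH:4]`: H8-O4 and H1-C9 are new on the product side, H8-N8 and B1-H1 are gone. The step drawn here, read from left to right, is a transfer of two hydrogens from an amine borane to a carbonyl group.

The reactant side holds two molecules. The amine borane `[BH3-:1][NH3+:8]` is drawn with a formal negative charge on B1 and a formal positive charge on N8. H1 is the hydrogen on boron that takes part, and H8 is the one on nitrogen. The ketone `CC(C)C[C:9](=[O:4])C(F)(F)F` has its carbonyl group between C9 and O4. A trifluoromethyl group stands on C9, the reacting carbon, and an isobutyl group is the second substituent there.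

The product side also holds two molecules. In `[BH2:1][NH2:8]`, B1 and N8 each keep two hydrogens, and the drawing carries no formal charge. The ketone has become the alcohol `CC(C)C[C@H:9]([OH:4])C(F)(F)F`. The former H1 is bonded to C9 in this alcohol, and the former H8 is bonded to O4, which makes O4 the oxygen of a hydroxyl group. C9-O4 drops to a single bond. C9 is drawn as a stereocentre with one defined configuration, one mirror form of the alcohol.

The class is one in which two molecules become two others; both reaction energies are differences between the separate, relaxed molecules of the two sides, product side less reactant side; a single level serves throughout, B3LYP-D3(BJ)/def2-SVP in the gas phase, for geometries and harmonic frequencies too; each species counts as an ideal gas at 1 atm, 298.15 K. This step's reaction energy: -26.1 kcal/mol in electronic energy, -23.8 kcal/mol in free energy; the correction is +2.3 kcal/mol. By itself the entropy term is +0.9 kcal/mol: no molecule is gained or lost, so little free motion is traded for vibration or back; beside the entropy term stands +1.4 kcal/mol of zero-point energy and thermal enthalpy. Across all classes, over 2,071 computed steps in which two molecules become two others (none larger than 23 non-hydrogen atoms), the correction has a median of +1.9 kcal/mol, and four in five lie between +0.1 kcal/mol and +3.7 kcal/mol; without a class to go by, the estimate is the electronic reaction energy plus 1.9 kcal/mol, give or take 1.8 kcal/mol. A step run backwards has the opposite correction, though, so that estimate holds only for steps like those counted. +2.2 kcal/mol is the median correction of 296 counted steps of this one class; four in five of them lie from +1.1 kcal/mol to +2.9 kcal/mol; this step's own correction lies inside that range. On a further step of the class the estimate of the reaction energy in free energy is its electronic reaction energy plus 2.2 kcal/mol, give or take 1.1 kcal/mol, that range's farthest reach from its median; both margins are on the correction between the two kinds of energy, neither on the level's own error. On this step the coarser rule gives -24.2 kcal/mol against -23.8 kcal/mol computed: 0.4 kcal/mol apart, inside the coarser rule's margin of 1.8 kcal/mol. The class's rule, worked likewise: -26.1 kcal/mol plus 2.2 kcal/mol gives -23.9 kcal/mol, 0.1 kcal/mol from the computed -23.8 kcal/mol, inside the class's margin of 1.1 kcal/mol; the nearer estimate is the class's.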